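At the reactant end of the path stand the two molecules on the left of `C/[CH:8]=[N+:2](/C)[O-:7].CC(C)[C:6]#[C:4]C>>CC(C)[C:6]1=[C:4](C)[O:7][N:2](C)[C@H:8]1C`. As drawn, from left to right, this step is a 1,3-dipolar cycloaddition of a nitrone to an alkyne. In the nitrone, C8 carries a methyl group and one hydrogen and is joined by a double bond to N2, which carries a methyl group of its own and the positive formal charge. O7 is bonded to N2 alone and carries the negative formal charge, so the chain C8, N2, O7 has three atoms and its two ends are C8 and O7. In the alkyne, a triple bond joins C6, which bears an isopropyl group, to C4, which bears a methyl group. C6 and C4 are the two atoms of the triple bond, and each of them has to take up one end of that chain. The right side of the reaction draws the pairing: C8 goes with C6 and O7 goes with C4, so the isopropyl group ends on the ring carbon next to C8 and the methyl group of C4 on the ring carbon next to O7. Two bonds form, C8-C6 and O7-C4. C8-N2 drops to a single bond and C6-C4 drops to a double bond. The ring that closes has five atoms: C8, C6, C4, O7 and N2, with C8 a stereocentre that holds its hydrogen and its methyl group.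

Reading the path takes two conventions. Unless something else is named, an energy here is an electronic energy at B3LYP-D3(BJ)/def2-SVP in the gas phase and a barrier is counted from the complex of the two partners. Bond orders are Wiberg bond orders in the IAO basis. The pairs to watch are C8 with C6 and O7 with C4: 1% into the stretch of the path in which the bonds change, the electronic energy at B3LYP-D3(BJ)/def2-SVP in the gas phase stands at 9.8 kcal/mol above the complex of the two partners; C8-C6 is 2.68 Å long (bond order 0.05), O7-C4 is 2.54 Å long (0.05). Where does the transition state lie? 41% of the stretch of the path in which the bonds change lies before the transition state. How high does it stand? The calculation arrives at an 18.7 kcal/mol barrier in electronic energy above the complex of the two partners at B3LYP-D3(BJ)/def2-SVP in the gas phase. Beside it stands a 21.8 kcal/mol barrier in electronic energy above the complex of the two partners at ωB97M-V/def2-TZVP//B3LYP-D3(BJ)/def2-SVP in the gas phase. How far have the two forming bonds come there? At the transition state the two forming bonds stand, on average, at 31% of their change in bond order; under 40% counts as early and over 60% as late, so it is early; the per cent of the stretch measures something else, the place on the way.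

Attention returns to C8-C6 and O7-C4: 51% into the stretch of the path in which the bonds change, the electronic energy at B3LYP-D3(BJ)/def2-SVP in the gas phase stands at 17.1 kcal/mol above the complex of the two partners; C8-C6 is 2.05 Å long (bond order 0.50), O7-C4 is 2.05 Å long (0.42). From the point at 51% of that stretch the energy has 53.8 kcal/mol yet to fall to the minimum at the product end of the path. The step has a reaction energy that comes to -36.7 kcal/mol in electronic energy between the minima at the two ends of the path at B3LYP-D3(BJ)/def2-SVP in the gas phase.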